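The forecaster reasoned from what can be read off the page: the drawn reaction, the list of bonds that change, the level and the medium. It reasoned with no calculated number in hand. The reaction as drawn is `C=[N:9][C:8](C)(C)C.N[CH:1]=[O:7]>>C=[N:9][CH:1](N)[O:7][C:8](C)(C)C`. Of the two molecules, partner A is `N[CH:1]=[O:7]`, which bears C1 and O7, and partner B is `C=[N:9][C:8](C)(C)C`, which bears C8 and N9. On the left, N9 carries the tert-butyl group through C8 and is double-bonded to a methylene end, while C1 carries an amino group and is double-bonded to O7. On the right, N9 is joined to C1 and O7 is joined to C8. Two bonds form here, N9-C1 and C8-O7. One bond breaks, C8-N9, and C1-O7 drops to a single bond. The four atoms C8, N9, C1 and O7 make up a ring of four atoms at the transition state.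

The forecaster reasoned that a ring of four atoms would align its orbitals poorly for overlap. It expected a tertiary carbon like C8 to resist attack from the back side. The forecaster inferred its figure for the barrier from these two points. It pictured the tert-butyl group as close to a cation-like fragment, with long bonds to both nitrogen and oxygen. The amino group on C1 should make that carbon less electrophilic, and N9-C1 should form only partway. The forecaster reasoned that O7 would gain negative charge and would draw the tert-butyl group across. The forecaster expected C8-O7 to be long at the transition state, and it expected N9-C1 to be shorter yet clearly unformed. All three bonds should stand at a like stage of their change, and the transition state should therefore sit centrally.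

The reaction coordinate in the calculation carries a single imaginary frequency of 327i cm-1. Motion along that mode involves the same atoms of the ring, and along the path the bonds change in one stage. Of the stretching of the three forming and breaking bonds in the imaginary mode, C8-N9 makes up 55%. Of the stretching of the three forming and breaking bonds in the imaginary mode, C8-O7 makes up 42%. Of the stretching of the three forming and breaking bonds in the imaginary mode, N9-C1 makes up 3%.

The distances come next, beginning with the bond that breaks. The computed path takes it from a C8-N9 distance of 1.47 Å at the reactant end of the path to a C8-N9 distance of 2.28 Å at the transition state. The bond closing on C1 comes with two distances, an N9-C1 distance of 1.46 Å at the product end of the path and an N9-C1 distance of 1.51 Å at the transition state. The forecast of 1.85 Å for N9-C1 is 0.34 Å longer than the calculated value. The oxygen side of the ring has its own pair, a C8-O7 distance of 1.45 Å at the product end of the path and a C8-O7 distance of 2.33 Å at the transition state. On this distance, the forecast of 2.15 Å for C8-O7 is 0.18 Å shorter than the calculated value.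

How far has each bond come? For this question, bond orders are Wiberg bond orders in the IAO basis and charges are IAO charges, at B3LYP-D3(BJ)/def2-SVP. The optimised structure has an N9-C1 bond order of 0.86 at the transition state, a C8-O7 bond order of 0.29 and a C8-N9 bond order of 0.30. The carbonyl bond stands with a C1-O7 bond order of 1.16. N9-C1 has covered 88% of the way to its product bond order, and C8-O7 has covered 32% of the way to its product bond order. C8-N9 has covered 70% of the way to its product bond order. These bonds are thus less evenly advanced than in the forecast, which put them all at a like stage. On average the three forming and breaking bonds stand at 63% of their change in bond order, with a synchronicity of 0.75 at the transition state. As to where the structure stands on the path, the blind forecast that the transition state would be central does not hold: the saddle point is late. In the sequence of events, along the path C8-O7 lags behind N9-C1, and along the path C8-N9 changes before C8-O7.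

The energetic side remains. For the energies, what follows is electronic energy at ωB97M-V/def2-TZVP on geometries from B3LYP-D3(BJ)/def2-SVP in the gas phase wherever nothing else is named, with each barrier counted from the separated molecules. The frontier orbitals of the two partners offer one view of their pairing: the gap from the HOMO of partner B to the LUMO of partner A at B3LYP-D3(BJ)/def2-SVP, 7.4 eV, is larger than the gap from the HOMO of partner A to the LUMO of partner B at B3LYP-D3(BJ)/def2-SVP, 6.8 eV. The cost of bending each partner into shape is the next question, and the electronic distortion energy of partner B at B3LYP-D3(BJ)/def2-SVP in the gas phase, 75.7 kcal/mol, is larger than that of partner A, 44.4 kcal/mol. Against that cost stands an electronic interaction energy of -51.0 kcal/mol between the two distorted partners at the transition state at B3LYP-D3(BJ)/def2-SVP in the gas phase. The 44.4 kcal/mol of electronic energy to distort partner A, the 75.7 kcal/mol of electronic energy to distort partner B and the electronic interaction energy of -51.0 kcal/mol between them add up to the barrier of 69.1 kcal/mol in electronic energy above the separated molecules at B3LYP-D3(BJ)/def2-SVP in the gas phase. The calculation arrives at a barrier of 74.4 kcal/mol in electronic energy above the separated molecules at ωB97M-V/def2-TZVP//B3LYP-D3(BJ)/def2-SVP in the gas phase. Set beside this barrier, the blind forecast of 52.0 kcal/mol for the barrier in electronic energy above the separated molecules at ωB97M-V/def2-TZVP//B3LYP-D3(BJ)/def2-SVP in the gas phase lies 22.4 kcal/mol under the calculated value.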